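Put yourself where the forecaster stood. It could see the structures, the bonds that change, the level, the medium and what was asked. It could see no number of the calculation. Here is the step on the board: `[N-:9]=[N+:8]=[O:4].COC(=O)[C:5](NC(C)=O)=[CH2:7]>>COC(=O)[C@:5]1(NC(C)=O)[N:9]=[N:8][O:4][CH2:7]1`. As drawn, from left to right, this step is a 1,3-dipolar cycloaddition of nitrous oxide to an alkene. Partner A is `[N-:9]=[N+:8]=[O:4]`, which bears O4, N8 and N9, and partner B is `[CH2:7]=[C:5](NC(C)=O)C(=O)OC`, which bears C5 and C7.

What can you read off the drawing? In partner A, N8 stands in the middle, with O4 at one end and N9 at the other. In partner B, C5 carries the ester group and the acetamido group, and C7 is a methylene end. Two bonds form, O4-C7 and N9-C5, and a ring of five atoms closes. O4-N8 drops to a single bond, and so does C7-C5.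

How would you reason from there? The forecaster reasoned that nitrous oxide was a poor dipole, stabilised as a linear molecule. It thought that the molecule would have to bend substantially to reach the transition state, at great cost. The forecaster concluded that the barrier would stand above those of common dipoles, even with an activated alkene. The forecaster pictured C5 as encumbered by its two substituents and C7 as exposed. It expected the two forming bonds to be similar in length, with O4-C7 slightly shorter than N9-C5. The forecaster judged that both bonds would be at a moderate stage of forming. It expected a central transition state. Hold those expectations in mind while the numbers come in.

Now to the calculation. Where do the two new bonds stand at the transition state? Take the oxygen end of the ring. The optimised structure has O4-C7 at 1.91 Å at the transition state, on its way to O4-C7 at 1.43 Å at the product end of the path. The blind forecast of 2.15 Å for O4-C7 at the transition state came out 0.24 Å too long. Now the nitrogen end. In the calculation you find N9-C5 at 2.13 Å, on its way to N9-C5 at 1.51 Å at the product end of the path. The blind forecast of 2.25 Å for N9-C5 at the transition state came out 0.12 Å too long, which counts as a hit.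

Now to the electrons: bond orders are Wiberg bond orders in the IAO basis and charges are IAO charges, at B3LYP-D3(BJ)/def2-SVP. How far have the bonds come? You read O4-C7 with a bond order of 0.45 at the transition state and N9-C5 with a bond order of 0.36. O4-C7 has covered 48% of the way to its product bond order, and N9-C5 has covered 39% of the way to its product bond order. The two forming bonds have made 44% of their change in bond order on average, with a synchronicity of 0.90 at the transition state. The bonds of the old framework belong here too, and you find O4-N8 with a bond order of 1.35 at the transition state, C7-C5 with a bond order of 1.35 and N9-N8 with a bond order of 2.11. The blind forecast that the transition state would be central holds: this is a central transition state. The path has a single stage.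

Which way has charge moved by then? Partner B has given up 0.14 e of charge at the transition state, and partner A has taken up 0.14 e of charge at the transition state. Look at the methylene end, where you see C7 with a charge of -0.31 e at the reactant end of the path and C7 with a charge of -0.19 e at the transition state. Look also at the frontier orbitals of the two partners: the gap from the HOMO of partner B to the LUMO of partner A at B3LYP-D3(BJ)/def2-SVP, 6.1 eV, is smaller than the gap from the HOMO of partner A to the LUMO of partner B at B3LYP-D3(BJ)/def2-SVP, 8.0 eV.

What does all this cost? You need one convention before any energy: energies are given in electronic energy at ωB97M-V/def2-TZVP//B3LYP-D3(BJ)/def2-SVP in the gas phase, unless something else is named, and a barrier is counted from the complex of the two partners. Begin with the partners one at a time. Partner A alone takes 36.8 kcal/mol of electronic energy to distort partner A into its transition-state shape at B3LYP-D3(BJ)/def2-SVP in the gas phase. Partner B alone takes 10.6 kcal/mol of electronic energy to distort partner B into its transition-state shape at B3LYP-D3(BJ)/def2-SVP in the gas phase. Against these stands an electronic interaction energy of -21.2 kcal/mol between the two distorted partners at the transition state at B3LYP-D3(BJ)/def2-SVP in the gas phase. Where does the path end? The calculation arrives at a reaction energy in electronic energy between the minima at the two ends of the path at ωB97M-V/def2-TZVP//B3LYP-D3(BJ)/def2-SVP in the gas phase that comes to -1.2 kcal/mol. And how high is the climb? Counted one way, you get a 26.3 kcal/mol barrier in electronic energy above the separated molecules at B3LYP-D3(BJ)/def2-SVP in the gas phase. The climb from the starting point of our convention comes out as a 34.6 kcal/mol barrier in electronic energy above the complex of the two partners at ωB97M-V/def2-TZVP//B3LYP-D3(BJ)/def2-SVP in the gas phase. The blind forecast of 27.0 kcal/mol for the barrier in electronic energy above the complex of the two partners at ωB97M-V/def2-TZVP//B3LYP-D3(BJ)/def2-SVP in the gas phase came out 7.6 kcal/mol too low.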